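`O=[c:2]1[o:5][c:4](-c2ccc(C3CCC3)cc2)[n:6][s:3]1`

Which bonds have to be broken and made, from C4-O5 and S3-C2 outward, in `O=[c:2]1[o:5][c:4](-c2ccc(C3CCC3)cc2)[n:6][s:3]1>>O=[C:2]=[O:5].c1cc([C:4]#[N+:6][S-:3])ccc1C1CCC1`, and what stands at each reacting atom?

The step drawn here, read from left to right, is a loss of carbon dioxide from a 1,3,4-oxathiazol-2-one to a nitrile sulfide.

The reactant, `O=[c:2]1[o:5][c:4](-c2ccc(C3CCC3)cc2)[n:6][s:3]1`, is a five-membered heterocycle with one exocyclic oxygen and one aryl substituent. Its ring runs from C2 through O5, C4, N6 and S3 back to C2. C2 is the carbonyl carbon: it holds the exocyclic oxygen by a double bond and is joined to O5 and S3. C4 is joined to O5 and N6 and bears the aryl group, a benzene ring with a cyclobutyl group para to C4.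

Two bonds break: C4-O5 and S3-C2. No bond forms between atoms that are apart in the reactant. The product side holds two molecules. One, `O=[C:2]=[O:5]`, is carbon dioxide, made up of C2, its exocyclic oxygen and O5, and in it C2-O5 rises to a double bond. The other, `[S-:3][N+:6]#[C:4]c1ccc(C2CCC2)cc1`, is the nitrile sulfide, an open chain of C4, N6 and S3 on the aryl group. C4-N6 is drawn there as a triple bond. N6 carries a formal positive charge and S3 a formal negative charge. With S3-C2 gone, S3 has N6 as its one neighbour; with C4-O5 gone, C4 has N6 and the ipso carbon of the aryl group as its neighbours.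

Each reaction energy is taken between the separate, relaxed molecules of the two sides; electronic energies in the gas phase are used throughout; one set of geometries, optimised at B3LYP-D3(BJ)/def2-SVP, serves both levels.

The reaction energy of this step is 14.5 kcal/mol at B3LYP-D3(BJ)/def2-SVP, 11.5 kcal/mol at B3LYP-D3(BJ)/def2-TZVP; that is a shift of -3.0 kcal/mol.

Within the class, over 261 counted steps, the median shift is -2.9 kcal/mol, with eight of ten between -3.2 kcal/mol and -2.2 kcal/mol; this step is among those counted and lies inside that span.

With a further step of this class in hand, the estimate of the reaction energy at B3LYP-D3(BJ)/def2-TZVP is the value at B3LYP-D3(BJ)/def2-SVP less 2.9 kcal/mol; 0.7 kcal/mol is the margin, as far as that span reaches from the median; the margin tells how well the one level can stand in for the other in this class, not how accurate either is.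

For this step the rule yields 14.5 kcal/mol less 2.9 kcal/mol, that is 11.6 kcal/mol; at B3LYP-D3(BJ)/def2-TZVP the calculation gives 11.5 kcal/mol; the two values lie 0.1 kcal/mol apart, inside the margin. On the same geometries the more reliable ωB97M-V/def2-TZVP gives this step a reaction energy of +21.7 kcal/mol.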